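Bonds to make and break, read by atom label off this drawing: `[CH3:8][OH:5].FC(F)[C:4](C1OCCO1)=[O:7]>>[CH2:8]=[O:5].FC(F)[C@H:4](C1OCCO1)[OH:7]`. As drawn, from left to right, this step is an uncatalysed transfer of two hydrogens from an alcohol to a carbonyl group. H8-C4 and H5-O7 form; H8-C8 and O5-H5 break. On the left, methanol carries both hydrogens at stake: H8 on its carbon C8 and H5 on its oxygen O5. The other molecule is a ketone. C4 is its carbonyl carbon, double-bonded to O7, and it carries a difluoromethyl group and a five-membered ring of three carbons and two oxygens, attached through the ring carbon that stands between the two oxygens. H8 passes from C8 to C4, and H5 passes from O5 to O7. C8-O5 rises to a double bond, and the methanol is now formaldehyde. C4-O7 drops to a single bond, and O7 ends as a hydroxyl oxygen bearing the former H5. C4 then holds four different substituents: the former H8, that hydroxyl group, the difluoromethyl group and the ring. It is drawn as a stereocentre with a single configuration. The structures are the gas-phase ones throughout, and a solvent model is laid on them in single-point calculations; each barrier stands above the separated molecules; the barriers told here are electronic energies, all at B3LYP-D3(BJ)/def2-SVP. From a conductor-like polarizable continuum model of acetonitrile to the SMD (solvation model based on density) continuum model of acetonitrile this step's barrier goes from 17.0 kcal/mol to 16.0 kcal/mol: the change of model shifts the barrier by -1.0 kcal/mol. With 249 steps of this class counted, the shift of the barrier has -0.8 kcal/mol as its median and -1.0 kcal/mol to -0.5 kcal/mol as the span of eight in ten; this step belongs to those counted and lies at the lower edge of that span. With a further step of the class in view, the barrier in the SMD model of acetonitrile is estimated as the one in the conductor-like model of acetonitrile less 0.8 kcal/mol, in most cases within 0.3 kcal/mol, the span's greatest distance from the median; such a margin leaves each model's own error aside. Worked through for this step, 17.0 kcal/mol less 0.8 kcal/mol equals 16.2 kcal/mol; the calculation in the SMD model of acetonitrile gives 16.0 kcal/mol; the two lie 0.2 kcal/mol apart, inside the margin; without the 0.8 kcal/mol of the rule the gap is 1.0 kcal/mol.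

How often such an estimate holds was counted on some computed cases of the class; for further cases it may hold less often.

On the same geometries the more reliable ωB97M-V/def2-TZVP puts this step's gas-phase barrier 10.0 kcal/mol higher than B3LYP-D3(BJ)/def2-SVP does.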